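What does the step `[CH:5]#[N+:7][O-:2].CC(C)C(=O)[CH:1]=[CH2:8]>>CC(C)C(=O)[C@H:1]1[O:2][N:7]=[CH:5][CH2:8]1` do to its atoms, and how high is its barrier?

Two bonds have to be made, C5-C8 and O2-C1. Nothing has to be broken outright: C5-N7 drops from a triple to a double bond, C8-C1 drops to a single bond, and both pairs of atoms stay joined. N7-O2 is drawn as a single bond on both sides of the arrow.

The structures say where these changes fall. One partner is formonitrile oxide, a chain of three heavy atoms: C5 carries one hydrogen and is triple-bonded to N7, N7 bears a formal positive charge, and O2 at the other end bears a formal negative charge. The other partner is a vinyl ketone. C8 is the terminal methylene carbon of its carbon-carbon double bond, C1 is the inner carbon with one hydrogen, and C1 also carries the carbonyl carbon, whose other substituent is an isopropyl group.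

The two ends of the chain meet the two ends of the double bond. C5 joins the terminal carbon C8, and O2 joins C1, the carbon with the acyl group, so a ring closes. The product is an isoxazoline, a ring of five atoms as drawn, running C1, O2, N7, C5, C8 and back to C1. In it O2 stands between C1 and N7, C5 keeps its hydrogen and is double-bonded to N7, and C8 is a ring methylene. The formal charges on N7 and O2 are gone. The isobutyryl group stays on C1, outside the ring, and its atoms show no change as drawn. C1 now bears four different groups.

C5-C8 and O2-C1 form in the same step. At the saddle point the reacting atoms C5, C8, C1, O2 and N7 form a ring of five atoms, and the ketone's carbonyl group is s-cis to the reacting C8-C1 double bond. How high is the barrier to that saddle point?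

Energies are electronic, at B3LYP-D3(BJ)/def2-SVP; the barrier is counted from the complex of the two partners; each number in a solvent rests on single points at the gas-phase geometries and is set against the gas phase; 0.5 kcal/mol or less counts as about the same. For this ring closure the calculation gives a barrier of 11.6 kcal/mol in the gas phase. In the conductor-like model acetonitrile lowers the barrier by 0.2 kcal/mol and toluene leaves it unchanged to the tenth of a kcal/mol: both count as about the same as in the gas phase. In SMD acetonitrile lowers the barrier by 0.6 kcal/mol and toluene lowers it by 0.3 kcal/mol: the second counts as about the same as in the gas phase. Which of the two continuum models is used, the conductor-like one or SMD, moves the barrier by no more than 0.5 kcal/mol for either solvent. Charges are IAO charges. The labelled atoms are C5, N7 and O2 of formonitrile oxide and C1 and C8 of the vinyl ketone; at them C5-C8 and O2-C1 form, C5-N7 drops from a triple to a double bond, and C8-C1 drops to a single bond. At the transition state the labelled atoms bear 0.17 e less charge, signs aside, than at the reactant end of the path. In every 100 steps computed alike whose labelled atoms bear over 0.10 e less charge, signs aside, at the transition state, acetonitrile in the conductor-like model lowers the barrier in 31, raises it in 33 and leaves it about the same in 36: this step belongs to the 36 with about the same barrier; in SMD acetonitrile lowers this step's barrier.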